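`CC[S@@:9]([CH2:3][CH:4]=[CH2:5])=[O:8]`

Let us draw the ring on the board: S9, O8, C5, C4, C3, and back to S9. Five atoms, and every bond that changes lies in this ring. The reactant is `CC[S@@:9]([CH2:3][CH:4]=[CH2:5])=[O:8]`, a sulfur atom that carries an ethyl group, the oxygen O8 and the allyl chain C3, C4, C5. The product is `CC[S:9][O:8][CH2:5][CH:4]=[CH2:3]`, in which the same allyl chain hangs on oxygen by its other end.

We read the changes off the two drawings. C5-O8 forms. C3-S9 breaks. Within the allyl chain the double bond moves over: C4-C3 rises to a double bond, and C5-C4 drops to a single bond. S9-O8 drops to a single bond. The ethyl group on S9 is the same on both sides of the arrow, and we leave it alone.

What is open? How high does the path go between these two structures? Where on the path does the transition state lie? Does the molecule pass through one stage or several? And how far has each of the two ring-closing and ring-opening bonds come at the top?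

We need a convention for the numbers, and we state it once: what follows is electronic energy at B3LYP-D3(BJ)/def2-SVP in the gas phase wherever nothing else is named, with each barrier counted from the minimum at the reactant end of the path. For the bonds, the charges are IAO charges and the bond orders are of Wiberg's kind, in the IAO basis.

Now we walk from the reactant end. We look at the distance between O8 and the terminal carbon C5, and at the bond from sulfur to C3. The calculation gives the following for the molecule there: at 4% of the stretch of the path in which the bonds change the electronic energy at B3LYP-D3(BJ)/def2-SVP in the gas phase is 3.8 kcal/mol above the minimum at the reactant end of the path, with C5-O8 at 2.59 Å (bond order 0.07), C3-S9 at 1.99 Å (0.73).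

Next we ask for the shape of the whole path, and the calculation finds that the path runs in one stage. As for the top, the transition state lies at 50% of the stretch of the path in which the bonds change. On the same matter, judged by how far the bond changes have come, the transition state is central.

Which of the two bonds has come further at that top? The calculation finds that at the transition state, C5-O8 is less advanced than C3-S9. We can put a mark on the path for each of them. For the bond to sulfur, C3-S9 reaches half of its change at 45% of the stretch of the path in which the bonds change. For the bond to oxygen, C5-O8 reaches half of its change at 59% of that stretch.

How high is the top? The calculation gives a 13.1 kcal/mol barrier in electronic energy above the minimum at the reactant end of the path at B3LYP-D3(BJ)/def2-SVP in the gas phase. On the same geometries, the second method gives a 25.6 kcal/mol barrier in electronic energy above the minimum at the reactant end of the path at ωB97M-V/def2-TZVP//B3LYP-D3(BJ)/def2-SVP in the gas phase. We write both numbers side by side on the board and keep each with its own method.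

What remains is the product end. There we look again at the same two pairs of atoms, O8 with C5 and S9 with C3, and at the energy of the molecule, and the calculation finds that at 100% of the stretch of the path in which the bonds change the electronic energy at B3LYP-D3(BJ)/def2-SVP in the gas phase is -1.9 kcal/mol above the minimum at the reactant end of the path, with C5-O8 at 1.47 Å (bond order 0.90), C3-S9 at 2.90 Å (0.04).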